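On seeing `[CH2:9]=[C:3](O)[C:5](=[O:1])[NH:7]C` and `C[NH:7][CH2:9][C:3](O)=[C:5]=[O:1]` side by side, the forecaster thought of a nitrogen that walks from one end of a three-carbon unit to the other. The drawn structures allow this reading. In the reactant N7 carries a methyl group and a hydrogen and is bonded to the carbonyl carbon C5. C5 is bonded to C3, which bears the hydroxyl group, and C3 is doubly bonded to the methylene carbon C9. In the product N7 sits on C9, and C3, C5 and O1 make up a cumulated unit. The labelled reaction is `C[NH:7][C:5](=[O:1])[C:3](O)=[CH2:9]>>C[NH:7][CH2:9][C:3](O)=[C:5]=[O:1]`. N7-C9 forms and N7-C5 breaks. C3-C9 drops to a single bond, and C5-C3 rises to a double bond. The reacting atoms N7, C5, C3 and C9 form a ring of four atoms at the transition state.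

The forecaster reasoned that a shift across so small a ring would offer poor orbital overlap, so that the barrier should be high compared with ordinary additions. It reasoned further that the neighbouring groups would give scant help. The nitrogen was expected to give up its conjugation with the carbonyl group on leaving C5. The hydroxyl group on C3 was thought to support some positive character at C3 only weakly. The forecaster judged that the product would be less stable than the starting amide, so that the step should cost energy. From this the forecaster inferred that the transition state should be late. The breaking bond was expected to be stretched already, and the forming bond was expected to be close to its final length. Both partial bonds should then have comparable lengths, and the breaking one was expected to be the longer of the two.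

The geometry of the saddle point comes first. The new bond appears in the optimised structure with an N7-C9 distance of 1.90 Å at the transition state, set against an N7-C9 distance of 1.45 Å at the product end of the path. The blind forecast of 2.00 Å for N7-C9 at the transition state is 0.10 Å longer than the calculated value and counts as a hit. The old amide bond starts from an N7-C5 distance of 1.35 Å at the reactant end of the path, and the saddle point has an N7-C5 distance of 1.54 Å at the transition state. For this second length, the forecast of 2.10 Å for N7-C5 is 0.56 Å longer than the calculated value. The guess that the breaking bond would be the longer of the two does not hold: it is the shorter, and the two lengths lie further apart than forecast.

How far each bond has changed is a question of bond orders. Here the bond orders are of Wiberg's kind, in the IAO basis and the charges are IAO charges, at B3LYP-D3(BJ)/def2-SVP. The computed structure carries a bond order of 0.58 for N7-C9 at the transition state and a bond order of 0.84 for N7-C5. The carbon skeleton has a bond order of 1.24 for C3-C9 and a bond order of 1.32 for C5-C3, and the carbonyl group has a bond order of 1.62 for C5-O1. Expressed as progress, N7-C9 has covered 56% of the way to its product bond order, and N7-C5 has covered 34% of the way to its product bond order. The mean is the next figure: on average the two forming and breaking bonds stand at 45% of their change in bond order. On the position of the saddle point along the path, the blind forecast that the transition state would be late does not hold: this is a central transition state. As to the form of the path, the path runs in two stages through a single transition state, with no minimum between them.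

The charges on the migrating nitrogen and on its two partners complete the view of the saddle point. N7 goes from a charge of -0.30 e on N7 at the reactant end of the path to a charge of -0.22 e on N7 at the transition state. C9 has a charge of -0.37 e on C9 at the reactant end of the path and a charge of -0.14 e on C9 at the transition state. C5 has a charge of 0.39 e on C5 at the reactant end of the path and a charge of 0.30 e on C5 at the transition state.

The energies remain. Throughout, energies are given in electronic energy at ωB97M-V/def2-TZVP//B3LYP-D3(BJ)/def2-SVP in the gas phase, unless something else is named, and a barrier is counted from the minimum at the reactant end of the path. Between reactant and product the calculation finds a reaction energy in electronic energy between the minima at the two ends of the path at ωB97M-V/def2-TZVP//B3LYP-D3(BJ)/def2-SVP in the gas phase that comes to 41.9 kcal/mol. The climb to the four-membered saddle point comes out as a 73.2 kcal/mol barrier in electronic energy above the minimum at the reactant end of the path at ωB97M-V/def2-TZVP//B3LYP-D3(BJ)/def2-SVP in the gas phase. The blind forecast of 50.0 kcal/mol for the barrier in electronic energy above the minimum at the reactant end of the path at ωB97M-V/def2-TZVP//B3LYP-D3(BJ)/def2-SVP in the gas phase lies 23.2 kcal/mol under the calculated value.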